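In `[CH:7]#[N+:1][O-:3]` the carbon C7 carries one hydrogen and no other substituent, and it is triply bonded to N1, which bears a formal positive charge; O3, bonded to N1, bears a formal negative charge. In `CC(C)N(C)[C:4]#[N:5]` the nitrile carbon C4 carries an amino nitrogen with a methyl group and an isopropyl group on it, and N5, triply bonded to C4, has no substituent. This second molecule is a cyanamide. The step as drawn is `[CH:7]#[N+:1][O-:3].CC(C)N(C)[C:4]#[N:5]>>CC(C)N(C)[c:4]1[o:3][n:1][cH:7][n:5]1`. As drawn, from left to right, this step is a 1,3-dipolar cycloaddition of a nitrile oxide to a nitrile. The product, `CC(C)N(C)[c:4]1[o:3][n:1][cH:7][n:5]1`, is a neutral oxadiazole, a ring of five atoms, and the formal charges of the nitrile oxide are absent from it. Two bonds are new on the product side: C7-N5 joins the carbon of the nitrile oxide to the nitrile nitrogen, and O3-C4 joins the oxygen of the nitrile oxide to the nitrile carbon. C7-N1, a triple bond in the nitrile oxide, drops to a double bond in the ring, and N5-C4, also a triple bond, drops to a double bond. The nitrile oxide supplies three ring atoms, C7, N1 and O3, and the nitrile supplies two, C4 and N5. Each reaction energy is taken between the separate, relaxed molecules of the two sides; the geometries come from B3LYP-D3(BJ)/def2-SVP and stay the same at both levels; electronic energies in the gas phase are used throughout. This step's reaction energy is -63.4 kcal/mol at B3LYP-D3(BJ)/def2-SVP and -57.5 kcal/mol at B3LYP-D3(BJ)/def2-TZVP; that is a shift of +5.9 kcal/mol. Over 66 counted steps of this class, the shift has a median of +5.7 kcal/mol, eight of ten from +4.7 kcal/mol to +6.2 kcal/mol; this step, one of those counted, lies inside that span. As to a further step of the class, add 5.7 kcal/mol to the value at B3LYP-D3(BJ)/def2-SVP, and the result estimates its reaction energy at B3LYP-D3(BJ)/def2-TZVP, allowing 1.0 kcal/mol (how far the span above reaches from its median); such a margin covers the move from one level to the other and says nothing of the error left at the second. Worked on this step, -63.4 kcal/mol plus 5.7 kcal/mol makes -57.7 kcal/mol; the calculation at B3LYP-D3(BJ)/def2-TZVP has -57.5 kcal/mol; 0.2 kcal/mol apart, inside the margin.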